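The groups on the reacting atoms can be read straight from the drawn reaction, `Fc1ccc([N:2]=[N+:7]=[N-:5])cc1.C/[CH:9]=[CH:1]\CC#N>>C[C@H:9]1[N:5]=[N:7][N:2](c2ccc(F)cc2)[C@H:1]1CC#N`. On the azide side, N2 carries a para-fluorophenyl ring, N7 is the central nitrogen with a formal positive charge, and N5 is the terminal nitrogen with a formal negative charge and no substituent. On the alkene side, C9 carries a methyl group and C1 a methylene group that bears the cyano group; the two substituents are drawn cis across the double bond. As drawn, from left to right, this step is a 1,3-dipolar cycloaddition of an azide to an alkene.

The drawing fixes the bond changes. N2-C1 and N5-C9 are the two bonds that form. C1-C9 drops to a single bond, and so does N2-N7. The drawn product contains a ring of five atoms, with the aryl-bearing N2 joined to the carbon bearing the cyanomethyl group and N5 joined to the carbon bearing the methyl group, and the formal charges of the azide are gone. At the saddle point, the reacting atoms form a ring of five atoms.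

The saddle point and the minima on both sides were optimised at B3LYP-D3(BJ)/def2-SVP; every other level here is a single point on those geometries. What barrier does the geometry's own level assign to this saddle point? What do the other two levels assign to it, and how far do those numbers lie from the first? Energies are given in electronic energy at B3LYP-D3(BJ)/def2-SVP in the gas phase and a barrier is counted from the separated molecules, unless something else is named. The climb from the two reactants to the saddle point comes out as a barrier of 12.3 kcal/mol at B3LYP-D3(BJ)/def2-SVP in the gas phase, in electronic energy, above the separated molecules. The single point that changes the basis set alone yields a barrier of 16.7 kcal/mol at B3LYP-D3(BJ)/def2-TZVP//B3LYP-D3(BJ)/def2-SVP in the gas phase, in electronic energy, above the separated molecules. The single point that then changes the functional on that basis set yields a barrier of 16.3 kcal/mol at PBE0-D3(BJ)/def2-TZVP//B3LYP-D3(BJ)/def2-SVP in the gas phase, in electronic energy, above the separated molecules.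

Now the product side. For the ring product, the geometry's own level arrives at a -28.5 kcal/mol reaction energy at B3LYP-D3(BJ)/def2-SVP in the gas phase, in electronic energy, between the separate, relaxed molecules of the two sides. The single point with the second basis set yields a -21.9 kcal/mol reaction energy at B3LYP-D3(BJ)/def2-TZVP//B3LYP-D3(BJ)/def2-SVP in the gas phase, in electronic energy, between the separate, relaxed molecules of the two sides. The single point with the second functional returns a -31.1 kcal/mol reaction energy at PBE0-D3(BJ)/def2-TZVP//B3LYP-D3(BJ)/def2-SVP in the gas phase, in electronic energy, between the separate, relaxed molecules of the two sides.

How far does each barrier lie from that of the geometry's own level? Taking the levels in the same order, from B3LYP-D3(BJ)/def2-SVP to B3LYP-D3(BJ)/def2-TZVP//B3LYP-D3(BJ)/def2-SVP the barrier, counted from the separated molecules, rises by 4.4 kcal/mol; both barriers are in electronic energy in the gas phase. For the remaining level, from B3LYP-D3(BJ)/def2-SVP to PBE0-D3(BJ)/def2-TZVP//B3LYP-D3(BJ)/def2-SVP the barrier, counted from the separated molecules, rises by 4.0 kcal/mol; both barriers are in electronic energy in the gas phase.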